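`C=C[N:8]=[N+:2]=[N-:7].FC(F)(F)C[C:4]#[CH:1]`

Both reactions join an azide to the same alkyne, `[CH:1]#[C:4]CC(F)(F)F`, whose terminal carbon C1 carries a hydrogen and whose inner carbon C4 carries the trifluoroethyl group. In both, the azide offers its terminal nitrogen N7 and its substituted nitrogen N8, with N2 between them. Two bonds form, N8-C4 and N7-C1, and these close a ring through N2 and the former alkyne carbons. The vinyl reaction as drawn is `C=C[N:8]=[N+:2]=[N-:7].FC(F)(F)C[C:4]#[CH:1]>>C=C[n:8]1[n:2][n:7][cH:1][c:4]1CC(F)(F)F`.

Only the group on N8 differs. The vinyl member, `C=C[N:8]=[N+:2]=[N-:7]`, has its carbon-carbon double bond joined directly to N8. The allyl member, `C=CC[N:8]=[N+:2]=[N-:7]`, has a methylene unit between that double bond and N8. N8 gains a bond in this step, and the change therefore sits on a reacting atom itself.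

What does this change do to the barrier? Does its mark at the transition state stay at N8-C4, or does it reach N7-C1 at the far end of the azide? Where does the step end?

For the energies, here the level is ωB97M-V/def2-TZVP//B3LYP-D3(BJ)/def2-SVP in the gas phase, energies are told in electronic energy and a barrier is measured from the separated molecules, save where something else is named. From the vinyl member to the allyl member the barrier in electronic energy above the separated molecules at ωB97M-V/def2-TZVP//B3LYP-D3(BJ)/def2-SVP in the gas phase goes down by 1.9 kcal/mol, from 20.2 kcal/mol to 18.3 kcal/mol.

For the structures along the path, by bond order is meant the Wiberg bond order in the IAO basis, by charge the IAO charge, at B3LYP-D3(BJ)/def2-SVP. How far has the step come at the saddle point? The transition state is early in both members.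

Start at the altered nitrogen and the alkyne carbons: the two members are about the same in the N8-C4 distance, the charge on C4 and the charge on C1, all at the transition state. Turning to the far end of the azide, the optimised structures have N7-C1 at 2.12 Å at the transition state of the vinyl member and N7-C1 at 2.15 Å at the transition state of the allyl member.

Within each member, the two new bonds can now be set side by side. N7-C1 at the transition state of the vinyl member, 2.12 Å, is shorter than N8-C4, 2.22 Å, and at the transition state of the vinyl member, N7-C1 and N8-C4 are about equally far along. N7-C1 at the transition state of the allyl member, 2.15 Å, is shorter than N8-C4, 2.20 Å, and at the transition state of the allyl member, N7-C1 and N8-C4 are about equally far along.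

What charge do the two bonding nitrogens carry? At the altered atom, the charge on N8 at the transition state of the allyl member, -0.21 e, is more negative than that at the transition state of the vinyl member, -0.18 e. At the terminal nitrogen, the calculation has N7 with a charge of -0.13 e at the transition state of the vinyl member and N7 with a charge of -0.15 e at the transition state of the allyl member.

Now the end of the step: the reaction energy in electronic energy between the separate, relaxed molecules of the two sides at ωB97M-V/def2-TZVP//B3LYP-D3(BJ)/def2-SVP in the gas phase for the allyl member, -76.4 kcal/mol, is lower than that for the vinyl member, -71.7 kcal/mol. As a final comparison of the two barriers, the barrier in electronic energy above the separated molecules at B3LYP-D3(BJ)/def2-SVP in the gas phase for the allyl member, 12.2 kcal/mol, is lower than that for the vinyl member, 13.9 kcal/mol.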